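`CO[c:2]1[cH:4][cH:8]o[cH:3]1.Clc1ccc(C[CH:1]=[O:6])cc1`

The question is how high the barrier of this furan and aldehyde step is, and what the number becomes at other levels of theory on the same geometries. In the furan a methoxy group sits on C2, and the neighbouring carbon C3 is bonded to the ring oxygen. C8, the other carbon bonded to that oxygen, carries a hydrogen and is joined to C4. In the aldehyde, C1 is double-bonded to O6 and carries a methylene group with a chlorophenyl ring on it. The step as drawn is `CO[c:2]1[cH:4][cH:8]o[cH:3]1.Clc1ccc(C[CH:1]=[O:6])cc1>>CO[C:2]1=[CH:4][C@@H:8]2O[C@H:3]1[O:6][C@@H:1]2Cc1ccc(Cl)cc1`. Two bonds form, C8-C1 and C3-O6. C4-C2 rises to a double bond, while C8-C4, C2-C3 and C1-O6 each drop to a single bond. The transition state is endo, and its reacting atoms form a ring of six atoms.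

The step drawn here, read from left to right, is a hetero-Diels-Alder reaction of a diene with a heterodienophile.

The forecaster reasoned that the furan would have to sacrifice the stabilisation of its ring on the way to the transition state. The forecaster judged that an unactivated aliphatic aldehyde would be a poor partner for it. The forecaster reasoned that the methoxy group would add electron density to C3 and help the C3-O6 bond form, though the second part is probably mistaken, as an electron-rich C3 is better matched to the carbonyl carbon C1 than to O6. The forecaster concluded that the furan and the aldehyde would both add to the barrier. For the overall energy, the forecaster reasoned that two pi bonds and the delocalisation of the furan would be traded for two single bonds, one of them a strong acetal bond. It expected a carbonyl partner to gain less than other partners of a furan.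

How high is the saddle point? Here the level is ωB97M-V/def2-TZVP//B3LYP-D3(BJ)/def2-SVP in the gas phase, energies are told in electronic energy and a barrier is measured from the separated molecules, save where something else is named. For this saddle point the calculation gives a 22.7 kcal/mol barrier above the separated molecules, in electronic energy at ωB97M-V/def2-TZVP//B3LYP-D3(BJ)/def2-SVP in the gas phase. The blind forecast of 30.0 kcal/mol for the barrier in electronic energy above the separated molecules at ωB97M-V/def2-TZVP//B3LYP-D3(BJ)/def2-SVP in the gas phase proved 7.3 kcal/mol too high.

Across the levels, the barrier in electronic energy above the separated molecules in the gas phase, always with the saddle point and the minima on both sides as optimised at B3LYP-D3(BJ)/def2-SVP, comes to 19.3 kcal/mol at B3LYP-D3(BJ)/def2-SVP, 23.6 kcal/mol at B3LYP-D3(BJ)/def2-TZVP, 20.2 kcal/mol at M06-2X/6-31G(d), 24.9 kcal/mol at ωB97X-D/def2-TZVP and 22.7 kcal/mol at ωB97M-V/def2-TZVP. Shift by shift, in electronic energy in the gas phase, the change from B3LYP-D3(BJ)/def2-SVP to B3LYP-D3(BJ)/def2-TZVP//B3LYP-D3(BJ)/def2-SVP raises the barrier, counted from the separated molecules, by 4.3 kcal/mol. Next, in electronic energy in the gas phase, the change from B3LYP-D3(BJ)/def2-SVP to M06-2X/6-31G(d)//B3LYP-D3(BJ)/def2-SVP moves the barrier, counted from the separated molecules, by 0.9 kcal/mol: the two values count as about the same. Finally, in electronic energy in the gas phase, the change from B3LYP-D3(BJ)/def2-SVP to ωB97X-D/def2-TZVP//B3LYP-D3(BJ)/def2-SVP raises the barrier, counted from the separated molecules, by 5.6 kcal/mol.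

Where does the step lead? The path ends with a 6.0 kcal/mol reaction energy between the minima at the two ends of the path, in electronic energy at ωB97M-V/def2-TZVP//B3LYP-D3(BJ)/def2-SVP in the gas phase. The same path carries a 12.0 kcal/mol reaction energy between the minima at the two ends of the path, in electronic energy at B3LYP-D3(BJ)/def2-SVP in the gas phase. The step also has a -6.2 kcal/mol reaction energy between the separate, relaxed molecules of the two sides, in electronic energy at ωB97M-V/def2-TZVP//B3LYP-D3(BJ)/def2-SVP in the gas phase. The blind forecast of -7.0 kcal/mol for the reaction energy in electronic energy between the separate, relaxed molecules of the two sides at ωB97M-V/def2-TZVP//B3LYP-D3(BJ)/def2-SVP in the gas phase proved 0.8 kcal/mol too low, which counts as a hit.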